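The question: in the step `C[C:7](=O)[NH:6][CH:8]=[CH2:3]>>[H]/[N:6]=[CH:8]/[CH2:3][C:7](C)=O`, which bonds change between the labelled atoms, and what barrier does the calculation give for it?

The reactant `C[C:7](=O)[NH:6][CH:8]=[CH2:3]` is an open-chain amide whose nitrogen, N6, carries three groups: one hydrogen, an acetyl group and a vinyl group. In the acetyl group, the carbonyl carbon C7 is bonded to N6 and bears a methyl group and the carbonyl oxygen. In the vinyl group, C8 is bonded to N6, bears one hydrogen and is double-bonded to C3, a methylene end with two hydrogens. The reacting atoms are N6, C7, C8 and C3.

A class means here the same pattern of bonds that form, break or change their order, between the same elements; its members are steps of two public data sets, computed anew.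

In this step the acetyl group changes its point of attachment, from N6 to C3. C7-C3 forms, a new carbon-carbon bond. N6-C7 breaks in the same step. N6-C8 rises to a double bond, and C8-C3 drops to a single bond. At the saddle point the reacting atoms form a ring of four atoms, linked in the order N6, C8, C3, C7. Every hydrogen stays on its atom: one on N6, one on C8 and two on C3. The methyl group and the carbonyl oxygen stay on C7.

The product `[H]/[N:6]=[CH:8]/[CH2:3][C:7](C)=O` has two new functions, a ketone and an imine. C7 is now the ketone carbon, bearing the methyl group, the oxygen and C3. N6 now bears its hydrogen and a double bond to C8, and C3 is a methylene link between C8 and C7.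

Gas phase, electronic energies, barriers from the minimum at the reactant end of the path; the geometries come from B3LYP-D3(BJ)/def2-SVP.

This step's barrier reads 57.9 kcal/mol at M06-2X/def2-TZVP and 56.1 kcal/mol at ωB97M-V/def2-TZVP, a move by -1.8 kcal/mol.

Among the 196 steps of its class computed alike the median move is -1.6 kcal/mol; between -2.2 kcal/mol and 0.0 kcal/mol lie eight of ten: this step lies inside that span.

In eight of ten or more of these steps the class's median, added to the barrier at M06-2X/def2-TZVP, gave the barrier at ωB97M-V/def2-TZVP to within 1.6 kcal/mol: on a next step of the class computed alike allow for that much.

This step's own sum, 56.3 kcal/mol, misses its barrier at ωB97M-V/def2-TZVP by 0.2 kcal/mol: within the allowance; taken as it is, the barrier at M06-2X/def2-TZVP misses that at ωB97M-V/def2-TZVP by 1.8 kcal/mol; this step is one of the 196 steps counted.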